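The bonds that have to be made and broken are those between the labelled atoms of `CCC(=O)[C:6](COC/[CH:4]=[CH:7]/[CH:5]=[CH2:9])=[CH2:2]>>CCC(=O)[C@@:6]12COC[C@@H:4]1[CH:7]=[CH:5][CH2:9][CH2:2]2`. The step drawn here, read from left to right, is an intramolecular Diels-Alder reaction.

Two bonds form, C9-C2 and C4-C6. No bond breaks outright. C7-C4, C9-C5 and C2-C6, which are drawn as double bonds in the reactant, each drop to a single bond, and C5-C7, drawn as a single bond in the reactant, rises to a double bond.

The reactant is one open chain that holds both reacting units. Its diene runs C4, C7, C5, C9: C9 is a terminal methylene, C5 and C7 each bear one hydrogen, and C4 bears one hydrogen and the tether. The C7-C4 double bond is drawn trans. The dienophile is the C2-C6 double bond. C2 is a terminal methylene with no other substituent. C6 bears two groups: a propanoyl group, whose carbonyl carbon is bonded directly to C6, and the tether. That tether links C6 to C4 through three atoms, a methylene, an oxygen and a second methylene. No bond of the propanoyl group or of the tether changes.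

The product is bicyclic. C9-C2 and C4-C6 close a six-membered carbocycle of C6, C4, C7, C5, C9 and C2. C4-C6 also closes a five-membered ring of C4, C6, the two tether methylenes and the oxygen, and the two rings share that bond. C6 is now a quaternary carbon bearing the propanoyl group, C4 carries one hydrogen, and C9 and C2 are ring methylenes.

The geometries come from B3LYP-D3(BJ)/def2-SVP; the barriers, electronic energies in the gas phase, count from the reactant at its lowest located minimum. The barrier of this step: 16.6 kcal/mol at B3LYP-D3(BJ)/def2-SVP; 22.3 kcal/mol at ωB97M-V/def2-TZVP; the move, +5.7 kcal/mol. For that change the class's median is +5.0 kcal/mol over 329 steps computed alike; eight of ten lie between +4.1 kcal/mol and +6.1 kcal/mol; this step lies inside that span. In eight of ten or more of these steps the class's median, added to the barrier at B3LYP-D3(BJ)/def2-SVP, gave the barrier at ωB97M-V/def2-TZVP to within 1.1 kcal/mol: on a next step of the class computed alike allow for that much. This step's own sum, 21.6 kcal/mol, misses its barrier at ωB97M-V/def2-TZVP by 0.7 kcal/mol: within the allowance.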